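Look at the step as drawn, class: `C[C:3]1=[C:8](Cl)[CH2:1][S:5](=O)(=O)[CH2:7]1>>C[C:3]([C:8](Cl)=[CH2:1])=[CH2:7].O=[S:5]=O`. What sits on the reacting atoms? C8 carries the chlorine and C3 carries the methyl group, and these two carbons share the ring double bond. Next to them stand the two methylene carbons: C1 is bonded to C8, C7 is bonded to C3, and both are bonded to S5. And S5? It carries two doubly bonded oxygens. You are looking at a sulfone group. How large is the ring in `C[C:3]1=[C:8](Cl)[CH2:1][S:5](=O)(=O)[CH2:7]1`? Count it yourself: C3, C8, C1, S5, C7, five atoms. The two sides of the ring are different, then: chlorine on the side of C1, methyl on the side of C7.

Now read the right-hand side. What has left the ring? You find `O=[S:5]=O`, which is sulfur dioxide: S5 with both its oxygens and no carbon attached. That tells you two bonds are gone: C1-S5 breaks and C7-S5 breaks. No new link between two atoms appears anywhere in the step. The other product is the diene `[CH2:7]=[C:3](C)[C:8](=[CH2:1])Cl`, a chain running C1, C8, C3, C7. Where are the double bonds now? C1-C8 rises to a double bond, C3-C7 rises to a double bond, and C8-C3 drops to a single bond. Count the double bonds in the carbon chain: one in the ring as drawn, two in the diene. The chlorine is still on C8 and the methyl group is still on C3, now the two inner carbons of the chain, while C1 and C7 have become its methylene ends. One molecule goes in, two come out. How high is the barrier to all of this?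

Each number in a solvent rests on single points at the gas-phase geometries, in electronic energy at B3LYP-D3(BJ)/def2-SVP, and is set against the gas phase; the barrier is counted from the minimum at the reactant end of the path; up to 0.5 kcal/mol counts as about the same. The calculation gives a barrier of 21.4 kcal/mol in the gas phase for this step. The conductor-like model raises the barrier by 1.2 kcal/mol in acetonitrile and raises it by 0.7 kcal/mol in toluene. SMD raises the barrier by 1.3 kcal/mol in acetonitrile and raises it by 0.8 kcal/mol in toluene. Which of the two continuum models is used, the conductor-like one or SMD, moves the barrier by no more than 0.5 kcal/mol for either solvent. By charge is meant the IAO charge. The labelled atoms as drawn are the methylene carbons C1 and C7, the ring double-bond carbons C3 and C8, and the sulfone sulfur S5; at them C1-S5 breaks, C7-S5 breaks, C1-C8 rises to a double bond, C3-C7 rises to a double bond, and C8-C3 drops to a single bond. The labelled atoms bear 0.65 e less charge, whatever its sign, at the transition state than at the reactant end of the path. Of every 100 steps computed alike whose labelled atoms bear over 0.10 e less charge, signs aside, at the transition state, acetonitrile in the conductor-like model lowers the barrier in 31, leaves it about the same in 38 and raises it in 31: this step is one of the 31 with the higher barrier; in SMD acetonitrile raises this step's barrier. B3LYP-D3(BJ)/def2-SVP puts this step's gas-phase barrier too low: on the same geometries ωB97M-V/def2-TZVP gives 35.5 kcal/mol.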